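Take a look at the step as drawn: `CC[C@:9](CC(=O)C(F)(F)F)([CH2:1]C)[S@:2](C)=[O:5]>>CC/[C:9](CC(=O)C(F)(F)F)=[CH:1]\C.C[S:2][OH:5]`. As drawn, from left to right, this step is a sulfoxide syn elimination. What sits on the reacting atoms? Start at C9, the carbon that carries the sulfur. Four groups stand on it: S2, C1, an ethyl group, and a methylene group leading to a ketone whose carbonyl carbon also bears the trifluoromethyl group. And C1? It carries H1, a second hydrogen and a methyl group. S2 carries a methyl group and O5, drawn with a double bond from sulfur to oxygen. You will also see that S2 is drawn with a defined configuration. Now, which bonds change? One bond forms and two break. H1 passes from C1 to O5: C1-H1 breaks and H1-O5 forms. C9-S2 breaks as well, and C1-C9 rises to a double bond. What do you have on the right? One product is an alkene with C1 and C9 as its doubly bonded carbons, and its ketone stands one methylene group away from C9. The other is a small sulfur compound: S2 bears a methyl group and a single bond to O5, and O5 bears the former H1. One level serves throughout, B3LYP-D3(BJ)/def2-SVP, and the energies are electronic; nothing was optimised in a solvent model: the gas-phase geometries are kept, and the energy in such a model is computed on them as they are; as its zero a barrier has the reactant at its lowest located minimum. From the gas phase to a conductor-like polarizable continuum model of acetonitrile this step's barrier goes from 23.3 kcal/mol to 26.7 kcal/mol; that makes a shift of +3.4 kcal/mol. Across the 106 steps counted in this class, this change of medium moves the barrier by +2.0 kcal/mol in the median; +0.8 kcal/mol to +3.0 kcal/mol covers eight of ten steps; this step is one of the counted; it lies above that span. With a further step of the class in view, add 2.0 kcal/mol to the value in the gas phase, and the result estimates that step's barrier in the conductor-like model of acetonitrile; the margin on that is 1.2 kcal/mol, the span's greatest distance from the median; the margin is on the shift alone, not on how true the continuum model is; at 1.2 kcal/mol the margin is over half of the median's 2.0 kcal/mol: the rule says which way the barrier shifts rather than how far. On the present step 23.3 kcal/mol plus 2.0 kcal/mol comes out at 25.3 kcal/mol, while the conductor-like model of acetonitrile gives 26.7 kcal/mol; the gap, 1.4 kcal/mol, lies outside the margin; had nothing been added, 3.4 kcal/mol would lie between the two. B3LYP-D3(BJ)/def2-SVP puts this step's gas-phase barrier too low: on the same geometries ωB97M-V/def2-TZVP gives 35.8 kcal/mol.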